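`N#CC[Se:5]CC#N.C[C:9](=[O:8])[O:2][OH:1]`

I start with the bonds. Se5-O1 has to form. H1-O8 has to form. O1-H1 has to break. O1-O2 has to break. The step as drawn is `N#CC[Se:5]CC#N.C[C:9](=[O:8])[O:2][OH:1]>>N#CC[Se:5](CC#N)=[O:1].C[C:9]([OH:8])=[O:2]`. The step drawn here, read from left to right, is an oxidation of a selenide to the selenoxide by a peracid.

Now I read the structures. On the left, Se5 carries two carbons, and each of them is a methylene group with a cyano group on it. Se5 has no oxygen yet. The other molecule has a methyl group on C9. C9 is double-bonded to O8 and single-bonded to O2. O2 is joined to O1, and O1 holds H1. So the chain runs C9, O2, O1, H1. On the right, O1 stands on Se5 with a double bond. The former H1 stands on O8. O2 is now the double-bonded oxygen on C9, and O8 is the single-bonded one. So in the drawing O2-C9 rises to a double bond and C9-O8 drops to a single bond. O1 has to give up both its neighbours, H1 and O2, and take Se5. H1 has to cross from O1 to O8. That is my reading of the drawing. I settle on it and go on.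

I want the height, the place of the transition state and the order of the bonds. I fix the terms now. Here the level is B3LYP-D3(BJ)/def2-SVP in the gas phase, energies are told in electronic energy and a barrier is measured from the complex of the two partners, save where something else is named. By bond order is meant the Wiberg bond order in the IAO basis.

I put my eye on O1 and its neighbours Se5, H1 and O2, and on H1-O8. 3% of the way along the stretch of the path in which the bonds change, the electronic energy at B3LYP-D3(BJ)/def2-SVP in the gas phase lies 9.6 kcal/mol above the complex of the two partners; Se5-O1 measures 2.57 Å (bond order 0.08), H1-O8 measures 1.73 Å (0.11), O1-H1 measures 1.00 Å (0.74), O1-O2 measures 1.47 Å (0.90).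

How high is the top of the path? The calculation gives a 17.6 kcal/mol barrier above the complex of the two partners, in electronic energy at B3LYP-D3(BJ)/def2-SVP in the gas phase. Beside it stands a 26.4 kcal/mol barrier above the complex of the two partners, in electronic energy at ωB97M-V/def2-TZVP//B3LYP-D3(BJ)/def2-SVP in the gas phase.

Where does the transition state lie? 52% of the stretch of the path in which the bonds change lies before the transition state. How far have the bond changes come there? Judged by how far the bond changes have come at the transition state, 32% on average (under 40% early, over 60% late), the transition state is early; the per cent of the stretch says where it lies on the way, which is another measure. Which of the two breaking bonds stands further on at that point? At the transition state, O1-O2 is further along than O1-H1. And the two forming bonds? At the transition state, H1-O8 is less advanced than Se5-O1.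

Do the bonds change together or one after the other? Along the path O1-O2 changes before H1-O8. I take H1 next. Along the path H1-O8 and O1-H1 change together. The path runs in one stage.

Where along the stretch does each bond reach its midpoint? O1-O2 is half changed at 49% of the stretch of the path in which the bonds change, and Se5-O1 is half changed at 60% of that stretch. H1-O8 is half changed at 81% of that stretch, and O1-H1 is half changed at 82% of that stretch.

Now I return to H1, between O1 and O8, and to O2. 73% of the way along the stretch of the path in which the bonds change, the electronic energy at B3LYP-D3(BJ)/def2-SVP in the gas phase lies 15.4 kcal/mol above the complex of the two partners; Se5-O1 measures 1.97 Å (bond order 0.73), H1-O8 measures 1.45 Å (0.27), O1-H1 measures 1.09 Å (0.59), O1-O2 measures 2.08 Å (0.26). At 73% of that stretch the path is not yet at its end: the energy there lies 51.9 kcal/mol above the minimum at the product end of the path. The step carries a -36.5 kcal/mol reaction energy between the minima at the two ends of the path, in electronic energy at B3LYP-D3(BJ)/def2-SVP in the gas phase.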